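In the step `O=[c:4]1[o:1][n:2][c:8](-[c:6]2ccccc2Br)[o:3]1>>O=[C:4]=[O:1].Brc1cccc[c:6]1[N:2]=[C:8]=[O:3]`, which bonds change, where do the atoms of the ring end up, and how high is the barrier?

C8 carries the aryl ring through C6, and the aryl carbon next to C6 bears the bromine. C8 is also joined to N2 and O3. On the far side of the five-membered ring, C4 bears the exocyclic carbonyl oxygen and is joined to O1 and O3. O1 in turn is joined to N2, so the ring runs C4, O1, N2, C8, O3 and back to C4.

The products can now be sorted atom by atom. Carbon dioxide holds C4, O1 and the exocyclic oxygen. Two ring bonds must go to release it: N2-O1 breaks, and C4-O3 breaks. In the same step O1-C4 rises to a double bond. The other product, `[O:3]=[C:8]=[N:2][c:6]1ccccc1Br`, is an aryl isocyanate that holds N2, C8 and O3 in a chain. O3 starts as a ring oxygen between C4 and C8 and ends as the terminal oxygen on C8, and C8-O3 rises to a double bond. N2 stays bonded to C8 on both sides of the arrow.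

The aryl group is the remaining question. C6 is bonded to C8 in the reactant and to N2 in the isocyanate: C6-C8 breaks and C6-N2 forms. The aryl group thus changes its point of attachment from C8 to N2, and the bromine stays on the carbon next to C6.

Energies are electronic, at B3LYP-D3(BJ)/def2-SVP; the barrier is counted from the minimum at the reactant end of the path; each number in a solvent rests on single points at the gas-phase geometries and is set against the gas phase; 0.5 kcal/mol or less counts as about the same.

For this step the calculation finds a barrier of 38.5 kcal/mol in the gas phase.

In acetonitrile the conductor-like model lowers the barrier by 0.5 kcal/mol and SMD lowers it by 0.6 kcal/mol: the first counts as about the same as in the gas phase.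

In toluene the conductor-like model lowers the barrier by 0.2 kcal/mol and SMD lowers it by 0.2 kcal/mol: both count as about the same as in the gas phase.

Acetonitrile and toluene leave the barrier about where the other does, 0.3 kcal/mol apart, both in the conductor-like model.

By charge is meant the IAO charge.

The labelled atoms are the ring atoms C4, O1, N2, C8 and O3 and the aryl carbon C6; at them C6-N2 forms, C6-C8, N2-O1 and C4-O3 break, and C8-O3 and O1-C4 rise to double bonds.

The labelled atoms bear 0.35 e more charge, whatever its sign, at the transition state than at the reactant end of the path.

Take 100 steps computed alike whose labelled atoms bear over 0.10 e more charge, signs aside, at the transition state: acetonitrile in the conductor-like model lowers the barrier in 64 of them, leaves it about the same in 20 and raises it in 16; this step is among the 20 with about the same barrier; in SMD acetonitrile lowers this step's barrier.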